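The question: how high is the barrier of the step `O[CH:4]=[O:3].C[C:6](N)=[CH2:2]>>C[C@:6]1(N)[O:3][C@H:4](O)[CH2:2]1`, and by how much does that number differ from one level of theory to another?

In `[O:3]=[CH:4]O`, C4 carries a hydroxyl group and a hydrogen and is double-bonded to O3. In `[CH2:2]=[C:6](C)N`, C6 carries a methyl group and an amino group and is double-bonded to C2, a methylene end. Two bonds form, C2-C4 and C6-O3. C6-C2 drops to a single bond, and C4-O3 drops to a single bond. The product `C[C@@:6]1(N)[CH2:2][C@@H:4](O)[O:3]1` holds a four-membered ring of C6, O3, C4 and C2, with the hydroxyl group still on C4 and the methyl and amino groups still on C6.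

The saddle point and the minima on both sides were optimised at B3LYP-D3(BJ)/def2-SVP. At this saddle point the reacting atoms form a ring of four atoms. The levels M06-2X/def2-TZVP and ωB97M-V/def2-TZVP are single points on those geometries.

How high does the saddle point lie above the separated molecules? What does each single point give? How large is each shift against the level of the optimisation?

What follows is electronic energy at B3LYP-D3(BJ)/def2-SVP in the gas phase wherever nothing else is named, with each barrier counted from the separated molecules. For this step the calculation arrives at a barrier of 36.7 kcal/mol in electronic energy above the separated molecules at B3LYP-D3(BJ)/def2-SVP in the gas phase. The next single point gives a barrier of 37.5 kcal/mol in electronic energy above the separated molecules at M06-2X/def2-TZVP//B3LYP-D3(BJ)/def2-SVP in the gas phase. The remaining one comes to a barrier of 36.2 kcal/mol in electronic energy above the separated molecules at ωB97M-V/def2-TZVP//B3LYP-D3(BJ)/def2-SVP in the gas phase.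

Now the shifts, taken in the order of the levels just named. Set against B3LYP-D3(BJ)/def2-SVP, M06-2X/def2-TZVP//B3LYP-D3(BJ)/def2-SVP moves the barrier, counted from the separated molecules, by 0.9 kcal/mol, which counts as about the same, both in electronic energy in the gas phase. For the remaining single point, set against B3LYP-D3(BJ)/def2-SVP, ωB97M-V/def2-TZVP//B3LYP-D3(BJ)/def2-SVP moves the barrier, counted from the separated molecules, by 0.5 kcal/mol, which counts as about the same, both in electronic energy in the gas phase.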